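`F[C:3][F:2].CC[C:4]#[C:5]c1ccc(C(C)=O)cc1`

Let me start with what is drawn. Two fluorines stand on C3, and C3 carries no other group. An ethyl group stands on C4. A phenyl ring stands on C5, with an acetyl group para to the alkyne. C4 and C5 are joined by a triple bond.

Here is the step as drawn: `F[C:3][F:2].CC[C:4]#[C:5]c1ccc(C(C)=O)cc1>>CC[C:4]1=[C:5](c2ccc(C(C)=O)cc2)[C@:3]1(F)[F:2]`.

As drawn, from left to right, this step is an addition of a singlet carbene to an alkyne (a cyclopropene forms).

C3-C4 and C3-C5 are the two new bonds. C4-C5 is drawn triple on the left and double on the right. The product is drawn with a three-membered ring.

What should this cost? The forecaster reasoned that the fluorine lone pairs donate into the empty orbital on C3. It reasoned that this donation would make the carbene a reluctant electrophile and raise the barrier. The forecaster thought alkynes poorer partners than alkenes for carbene addition. It expected the ethyl group and the aryl ring to shift the barrier only slightly from that of a simple internal alkyne. And what should the step release? The forecaster reasoned that the two new carbon-carbon bonds should make the step clearly exothermic. It expected the cyclopropene to consume part of that gain, leaving less than the analogous alkene addition would release.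

Now I fix the convention. The level is ωB97M-V/def2-TZVP//B3LYP-D3(BJ)/def2-SVP in the gas phase and the energies are given in electronic energy, unless something else is named; a barrier is counted from the separated molecules.

The calculation gives a barrier of 5.2 kcal/mol in electronic energy above the separated molecules at ωB97M-V/def2-TZVP//B3LYP-D3(BJ)/def2-SVP in the gas phase.

The blind forecast of 22.0 kcal/mol for the barrier in electronic energy above the separated molecules at ωB97M-V/def2-TZVP//B3LYP-D3(BJ)/def2-SVP in the gas phase was 16.8 kcal/mol too high.

I keep that as my starting point and take the kinds of energy one at a time. Zero-point energy comes in next. That brings me to a barrier of 6.1 kcal/mol in electronic energy with zero-point energy above the separated molecules at ωB97M-V/def2-TZVP//B3LYP-D3(BJ)/def2-SVP in the gas phase.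

I turn to enthalpy, and the saddle point stands at a barrier of 5.7 kcal/mol in enthalpy above the separated molecules at ωB97M-V/def2-TZVP//B3LYP-D3(BJ)/def2-SVP in the gas phase.

Free energy is my next stop. The harmonic treatment gives a barrier of 17.4 kcal/mol in free energy (harmonic, 1 atm) above the separated molecules at ωB97M-V/def2-TZVP//B3LYP-D3(BJ)/def2-SVP in the gas phase.

I note the shift as well: going from electronic energy to free energy (harmonic, 1 atm) at B3LYP-D3(BJ)/def2-SVP in the gas phase raises the barrier, counted from the separated molecules, by 12.2 kcal/mol.

Then I treat the low modes after Grimme, and I arrive at a barrier of 18.3 kcal/mol in free energy (low modes after Grimme, 1 atm) above the separated molecules at ωB97M-V/def2-TZVP//B3LYP-D3(BJ)/def2-SVP in the gas phase.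

One choice remains, the standard state. The standard state says at which concentration or pressure each species is counted when its free energy is quoted, and for a dissolved species that is a fixed concentration instead of a fixed gas pressure.

On that footing the harmonic treatment yields a barrier of 15.5 kcal/mol in free energy (harmonic, 1 M) above the separated molecules at ωB97M-V/def2-TZVP//B3LYP-D3(BJ)/def2-SVP in the gas phase.

With the Grimme low modes I finish at a barrier of 16.4 kcal/mol in free energy (low modes after Grimme, 1 M) above the separated molecules at ωB97M-V/def2-TZVP//B3LYP-D3(BJ)/def2-SVP in the gas phase.

Where does the step lead? The path ends at a reaction energy of -47.4 kcal/mol in electronic energy between the minima at the two ends of the path at ωB97M-V/def2-TZVP//B3LYP-D3(BJ)/def2-SVP in the gas phase.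

The geometry method gives a reaction energy of -50.7 kcal/mol in electronic energy between the minima at the two ends of the path at B3LYP-D3(BJ)/def2-SVP in the gas phase.

The separate molecules give a reaction energy of -51.4 kcal/mol in electronic energy between the separate, relaxed molecules of the two sides at ωB97M-V/def2-TZVP//B3LYP-D3(BJ)/def2-SVP in the gas phase.

The blind forecast of -31.0 kcal/mol for the reaction energy in electronic energy between the separate, relaxed molecules of the two sides at ωB97M-V/def2-TZVP//B3LYP-D3(BJ)/def2-SVP in the gas phase was 20.4 kcal/mol too high.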